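The forecaster thought first of a shift: an isopropenyl group would leave one atom and land on another. I follow that thought with the structures in front of me. The reactant is `C=N/C=C\C(=C)C`. With labels it reads `C=[N:6]/C=[CH:3]\[C:5](=C)C`. C5 is the carbon of the isopropenyl group that carries the methyl group. It is bonded to C3. N6 is the imine nitrogen, and one carbon lies between C3 and N6. The product is `[H]/[C-:3]=C/[N+:6](=C)[C:5](=C)C`. There C3 is drawn with a negative formal charge and N6 with a positive one. I commit to the bookkeeping. C5-N6 forms. C5-C3 breaks.

Now the forecaster's line of thought. The forecaster reasoned that the electrons of the old bond would stay on C3, while the nitrogen lone pair would go into the new bond. It reasoned that a product with separated charges should lie high above the neutral reactant where no medium surrounds it. The forecaster concluded that the transition state should therefore come late. It pictured the new bond to nitrogen as largely made there, and it pictured the old bond to carbon as well stretched. The forecaster argued that such a shift would get no help from the orbitals, so the barrier should exceed the reaction energy by a margin. The new bond was expected to be the shorter of the two at the saddle point.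

That is the forecast. I move on to the calculation, geometry first. I take the new bond and ask for its length. The optimised saddle point has C5-N6 at 1.57 Å at the transition state. On this distance, the forecast of 1.90 Å for C5-N6 came out 0.33 Å too long. For reference, the path finishes with C5-N6 at 1.47 Å at the product end of the path. Next the old bond. The path starts with C5-C3 at 1.47 Å at the reactant end of the path. The saddle point shows C5-C3 at 1.95 Å at the transition state. The forecast of 2.20 Å for C5-C3 came out 0.25 Å too long.

How far has each bond come? I need a convention for that: bond orders are Wiberg bond orders in the IAO basis and charges are IAO charges, at B3LYP-D3(BJ)/def2-SVP. In the calculation, C5-N6 stands at 82% of its change in bond order at the transition state. Then the other one: C5-C3 stands at 55% of its change in bond order. I also note the mean: on average the two forming and breaking bonds stand at 69% of their change in bond order. Regarding the position of the saddle point, the blind forecast that the transition state would be late holds: the transition state is late.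

What moves in the imaginary mode? The saddle point carries a single imaginary frequency of 512i cm-1. Within that mode, C5-C3 makes up 93% of the stretching of the two forming and breaking bonds in the imaginary mode.

Energies are left. The convention comes once: the level is ωB97M-V/def2-TZVP//B3LYP-D3(BJ)/def2-SVP in the gas phase and the energies are given in electronic energy, unless something else is named; a barrier is counted from the minimum at the reactant end of the path. I take the product side of the path, which gives a reaction energy of 67.5 kcal/mol in electronic energy between the minima at the two ends of the path at ωB97M-V/def2-TZVP//B3LYP-D3(BJ)/def2-SVP in the gas phase. Then the climb itself. The computed profile yields a barrier of 82.9 kcal/mol in electronic energy above the minimum at the reactant end of the path at ωB97M-V/def2-TZVP//B3LYP-D3(BJ)/def2-SVP in the gas phase. For that height, the blind forecast of 58.0 kcal/mol for the barrier in electronic energy above the minimum at the reactant end of the path at ωB97M-V/def2-TZVP//B3LYP-D3(BJ)/def2-SVP in the gas phase came out 24.9 kcal/mol too low.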